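The bonds to make and break can be read from the labels in `C[CH:4]=[N+:8]=[N-:5].C/[N:2]=[CH:7]/CCC#N>>C[C@@H:4]1[N:8]=[N:5][N:2](C)[C@H:7]1CCC#N`: C4-C7 and N5-N2 form, C4-N8 drops to a single bond, and C7-N2 drops to a single bond. The step drawn here, read from left to right, is a 1,3-dipolar cycloaddition of a diazo compound to an imine. On the left stands diazoethane, `C[CH:4]=[N+:8]=[N-:5]`. Its C4 carries a methyl group and one hydrogen and is drawn double to N8, the nitrogen with the formal plus charge; N8 is drawn double to the end nitrogen N5, which has the formal minus charge. The partner is the imine `C/[N:2]=[CH:7]/CCC#N`. Its nitrogen N2 carries a methyl group, and its carbon C7 carries one hydrogen and a chain of two methylene units that ends in a cyano group. The new C4-C7 bond joins the two carbons, and the new N5-N2 bond joins the end nitrogen of the diazo unit to the imine nitrogen. On the right stands one molecule, `C[C@@H:4]1[N:8]=[N:5][N:2](C)[C@H:7]1CCC#N`, with a ring of five atoms: three nitrogens in a row and two carbons. The ring has its double bond between N8 and N5, and the product carries no formal charges. C4 and C7 are stereocentres in the product, each drawn with a defined configuration. One set of geometries, optimised at B3LYP-D3(BJ)/def2-SVP, serves both levels; a reaction energy is the difference between the separate, relaxed molecules of the two sides; electronic energies in the gas phase are used throughout. From B3LYP-D3(BJ)/def2-SVP to B3LYP-D3(BJ)/def2-TZVP this step's reaction energy goes from -27.4 kcal/mol to -22.3 kcal/mol: the reaction energy shifts by +5.1 kcal/mol. For this class (68 counted steps), the median shift is +6.8 kcal/mol, with eight of ten between +5.6 kcal/mol and +8.4 kcal/mol; this step is among those counted and lies under that span. With a further step of this class in hand, its reaction energy at B3LYP-D3(BJ)/def2-SVP plus 6.8 kcal/mol stands for the one at B3LYP-D3(BJ)/def2-TZVP, with a margin of 1.6 kcal/mol, that span's farthest reach from its median; such a margin covers the move from one level to the other and says nothing of the error left at the second. On this step: -27.4 kcal/mol plus 6.8 kcal/mol gives -20.6 kcal/mol; the calculation at B3LYP-D3(BJ)/def2-TZVP has -22.3 kcal/mol, 1.7 kcal/mol away, outside the margin. This step's reaction energy is better taken from ωB97M-V/def2-TZVP, which on the same geometries gives -30.5 kcal/mol.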